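The bonds to be made and changed can be read from `c1csc(/[CH:4]=[CH:2]/[CH:5]=[CH2:9])c1.CC(=O)OC[CH:6]=[O:3]>>CC(=O)OC[C@@H:6]1[C@H:4](c2cccs2)[CH:2]=[CH:5][CH2:9][O:3]1`. C4-C6 and C9-O3 are the two new bonds. C6-O3 drops to a single bond, and C4-C2 and C5-C9 each drop to a single bond as well, while C2-C5 rises to a double bond. The product has a ring of six atoms, with C4 carrying the thiophene ring and C6 carrying the acetoxymethyl group. As drawn, from left to right, this step is a hetero-Diels-Alder reaction of a diene with a heterodienophile.

The saddle point of this step is endo, and the reacting atoms in it form a ring of six atoms. This structure and the minima on both sides were optimised at B3LYP-D3(BJ)/def2-SVP, and every other level discussed here is a single point on those geometries. Two questions are open for this one case. How high is the barrier at each level? And how far does each single-point value stand from the value of the level used for the optimisation?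

Energies are given in electronic energy at B3LYP-D3(BJ)/def2-SVP in the gas phase and a barrier is counted from the separated molecules, unless something else is named. For the optimised saddle point, the calculation gives an 18.5 kcal/mol barrier at B3LYP-D3(BJ)/def2-SVP in the gas phase, in electronic energy, above the separated molecules. A single point on those geometries yields a 21.7 kcal/mol barrier at M06-2X/6-311+G(d,p)//B3LYP-D3(BJ)/def2-SVP in the gas phase, in electronic energy, above the separated molecules. The remaining single point yields a 21.2 kcal/mol barrier at ωB97X-D/def2-SVP//B3LYP-D3(BJ)/def2-SVP in the gas phase, in electronic energy, above the separated molecules.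

The energy of the whole step is a separate matter, from the two reactants to the product. For this change, the calculation has a -21.7 kcal/mol reaction energy at B3LYP-D3(BJ)/def2-SVP in the gas phase, in electronic energy, between the separate, relaxed molecules of the two sides. The single points on the minima supply a -24.7 kcal/mol reaction energy at M06-2X/6-311+G(d,p)//B3LYP-D3(BJ)/def2-SVP in the gas phase, in electronic energy, between the separate, relaxed molecules of the two sides in the one case and a -28.9 kcal/mol reaction energy at ωB97X-D/def2-SVP//B3LYP-D3(BJ)/def2-SVP in the gas phase, in electronic energy, between the separate, relaxed molecules of the two sides in the other.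

That leaves the second question, taken in the same order. In electronic energy in the gas phase, the change from B3LYP-D3(BJ)/def2-SVP to M06-2X/6-311+G(d,p)//B3LYP-D3(BJ)/def2-SVP raises the barrier, counted from the separated molecules, by 3.2 kcal/mol. For the remaining level, in electronic energy in the gas phase, the change from B3LYP-D3(BJ)/def2-SVP to ωB97X-D/def2-SVP//B3LYP-D3(BJ)/def2-SVP raises the barrier, counted from the separated molecules, by 2.7 kcal/mol.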